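`COC(=O)C[N+:7](=[CH2:6])[O-:9].FC(F)[C:3]#[CH:5]>>COC(=O)C[N:7]1[CH2:6][C:3](C(F)F)=[CH:5][O:9]1`

`COC(=O)C[N+:7](=[CH2:6])[O-:9].N#CC[C:3]#[CH:5]>>COC(=O)C[N:7]1[CH2:6][C:3](CC#N)=[CH:5][O:9]1`

Each of the two reactions drawn here, read from left to right, is a 1,3-dipolar cycloaddition of a nitrone to an alkyne.

The single change between the two drawings is the group on C3: a difluoromethyl group in the difluoromethyl member, a cyanomethyl group in the cyanomethyl member. C3 is one of the two alkyne carbons and gains a bond in the reaction, and the group stands directly on this reacting atom. Its two fluorine atoms, or its cyano group, stand on the carbon attached to C3. The other alkyne carbon, C5, carries a hydrogen. The nitrone is the same molecule in both members: a methylene end, C6, double-bonded to N7, which bears a positive charge; an oxygen, O9, with a negative charge; and on N7 a side chain ending in a methyl ester. In both members two new bonds form, C6-C3 and O9-C5. C6-N7 drops to a single bond, and C3-C5 goes from a triple to a double bond. The charges on N7 and O9 disappear. Each product is a neutral five-membered ring of N7, C6, C3, C5 and O9, with the ester side chain on N7 and the varied group on C3, at one end of the ring's double bond.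

Either member's barrier starts from the separated molecules; two barriers that lie 1.0 kcal/mol or less apart count as too close to call; each structure is the one optimised at B3LYP-D3(BJ)/def2-SVP, whatever the level of its energy; every barrier below is an electronic energy in the gas phase.

The barriers at M06-2X/def2-TZVP are 8.2 kcal/mol for the difluoromethyl member and 10.1 kcal/mol for the cyanomethyl member: the two lie 1.9 kcal/mol apart, and the difluoromethyl member has the lower barrier.

For the difluoromethyl member the barrier at ωB97M-V/def2-TZVP is 7.5 kcal/mol, for the cyanomethyl member it is 9.3 kcal/mol: the difluoromethyl member has the lower one, by 1.8 kcal/mol.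

Going from M06-2X/def2-TZVP to ωB97M-V/def2-TZVP, the barrier of the difluoromethyl member moves by -0.7 kcal/mol, that of the cyanomethyl member by -0.8 kcal/mol; taken as the cyanomethyl member's barrier less the difluoromethyl member's, the gap is +1.9 kcal/mol at M06-2X/def2-TZVP and +1.8 kcal/mol at ωB97M-V/def2-TZVP, a move of 0.1 kcal/mol.

For the 292 pairs counted in this class, which 296 reactions make up, the sizes of the moves have these medians: 1.2 kcal/mol for a barrier, 0.2 kcal/mol for a gap; for eight of ten gaps the move is 0.3 kcal/mol or less; the order that is called at M06-2X/def2-TZVP, in 196 pairs, stands at ωB97M-V/def2-TZVP in 182, is turned round in none and is too close to call in 14; this pair is among those counted.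

If a further pair of this class is in question, the estimate of the gap at ωB97M-V/def2-TZVP is the gap at M06-2X/def2-TZVP, to within 0.3 kcal/mol in eight cases of ten; the barriers themselves move at least twice as far: 1.2 kcal/mol in the median against 0.2 kcal/mol; how true either level is lies outside these numbers.

For this pair the gap's move is 0.1 kcal/mol: within the 0.3 kcal/mol of eight in ten; the order of the two holds, with the difluoromethyl member the lower at M06-2X/def2-TZVP as at ωB97M-V/def2-TZVP.

How often such an estimate holds was counted on some computed cases of the class; for further cases it may hold less often.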